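What do the frontier orbitals of the two molecules in `CN(C)C(=O)[C:11]1=[CH:10][CH:9]=[CH:13][CH2:12][CH2:3]1.[CH2:6]=[CH2:7]>>CN(C)C(=O)[c:11]1[cH:10][cH:9][cH:13][cH:12][cH:3]1.[CH3:6][CH3:7]` have to tell? Partner A is `CN(C)C(=O)[C:11]1=[CH:10][CH:9]=[CH:13][CH2:12][CH2:3]1`, which bears C12, C3, H3, C9, C10, C11, H12 and C13, and partner B is `[CH2:6]=[CH2:7]`, which bears C6 and C7. In the calculation the ladder starts from the HOMO of partner A at -6.0 eV at B3LYP-D3(BJ)/def2-SVP and the LUMO of partner A at -1.3 eV at B3LYP-D3(BJ)/def2-SVP. Across from these stand the HOMO of partner B at -7.5 eV at B3LYP-D3(BJ)/def2-SVP and the LUMO of partner B at 0.1 eV at B3LYP-D3(BJ)/def2-SVP. Which pairing of a filled orbital with the empty orbital of the other molecule is the closer one? The gap from the HOMO of partner A to the LUMO of partner B at B3LYP-D3(BJ)/def2-SVP, 6.1 eV, and the gap from the HOMO of partner B to the LUMO of partner A at B3LYP-D3(BJ)/def2-SVP, 6.2 eV, are about the same.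

As drawn, from left to right, this step is a transfer of two hydrogens from a dihydroarene to an alkene, drawn as one step.

Now the drawing. Partner A is a six-membered ring. C11-C10 and C9-C13 are drawn double, and C12-C3 is drawn single. The dimethylamide group stands on C11, the ring neighbour of C3. C12 and C3 each carry two hydrogens as drawn, and the ones here called H12 on C12 and H3 on C3 are those that leave. Two bonds must form, H12-C6 and H3-C7, and two must break, H12-C12 and C3-H3. C6-C7 drops to a single bond. What remains open? Do the two hydrogens go across as a pair, or does one of them move alone? Has the ring let go of them to the same degree as partner B has taken them up? And where between the two ends does the saddle point lie?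

Start with the geometry. The optimised structure has 1.46 Å for H12-C6 and 1.46 Å for H3-C7 and 1.31 Å for H12-C12 and 1.28 Å for C3-H3 at the transition state. For how far each bond has come, a measure is needed: bond orders are Wiberg bond orders in the IAO basis and charges are IAO charges, at B3LYP-D3(BJ)/def2-SVP. On the question of the pair, along the path H12-C6 and H3-C7 change together, and along the path H12-C12 and C3-H3 change together. Bond by bond, the bond order of H12-C6 at the transition state, 0.39, and that of H3-C7, 0.37, are about the same. On the ring side, the bond order of H12-C12 at the transition state, 0.54, and that of C3-H3, 0.55, are about the same. The four forming and breaking bonds have made 40% of their change in bond order on average at the transition state, and the saddle point is central. The path has a single stage.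

Does charge pass between the partners on the way to this point? Partner A has given up 0.07 e of charge at the transition state, and partner B has taken up 0.07 e of charge at the transition state.

What does reaching this geometry cost? The level is ωB97M-V/def2-TZVP//B3LYP-D3(BJ)/def2-SVP in the gas phase and the energies are given in free energy (low modes after Grimme, 1 atm), unless something else is named; a barrier is counted from the separated molecules. For the bending of each partner, the electronic distortion energy of partner B at B3LYP-D3(BJ)/def2-SVP in the gas phase, 9.9 kcal/mol, is smaller than that of partner A, 32.1 kcal/mol. Against this stands an electronic interaction energy of -20.5 kcal/mol between the two distorted partners at the transition state at B3LYP-D3(BJ)/def2-SVP in the gas phase. How high is the step as a whole? The two molecules have to clear a barrier in free energy (low modes after Grimme, 1 atm) above the separated molecules at ωB97M-V/def2-TZVP//B3LYP-D3(BJ)/def2-SVP in the gas phase that comes to 42.0 kcal/mol. And where does the step end? It closes with a -38.1 kcal/mol reaction energy in free energy (low modes after Grimme, 1 atm) between the separate, relaxed molecules of the two sides at ωB97M-V/def2-TZVP//B3LYP-D3(BJ)/def2-SVP in the gas phase.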